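A trimethylsilyl group sits on oxygen at one end of this chain and a methyl group sits on nitrogen at the other: `C/[N:2]=[C:8](C(F)(F)F)/[CH:6]=[CH:9]\[O:5][Si:1](C)(C)C>>C[N:2](/[C:8](C(F)(F)F)=[CH:6]\[CH:9]=[O:5])[Si:1](C)(C)C`. On the left, O5 carries the silyl group and is bonded to C9. N2 is double-bonded to C8, and C8 also bears the trifluoromethyl group. C6 links C8 to C9. On the right, the silyl group stands on N2 beside the methyl group, and O5 is the oxygen of an aldehyde at C9.

As drawn, from left to right, this step is a 1,5-shift of a silyl group from oxygen to nitrogen.

N2-Si1 forms and O5-Si1 breaks. Along the chain, C9-O5 rises to a double bond and C8-C6 rises to a double bond. N2-C8 drops to a single bond and C6-C9 drops to a single bond.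

The forecaster pictured silicon bound to oxygen and nitrogen at once in the transition state. It thought silicon should tolerate that arrangement well. The forecaster expected no charge separation, and it expected the chain to stay conjugated throughout. The forecaster judged the imine nitrogen a decent nucleophile toward silicon, and it judged the oxygen a good leaving group once electrons were flowing into the forming carbonyl. The forecaster concluded that the barrier should be lower than for a purely carbon-centred shift.

The forecaster reasoned that silicon prefers oxygen over nitrogen, so that swap should cost energy. Trading the imine and enol ether double bonds for a carbon-carbon double bond and a carbonyl should pay back in the other direction. It expected conjugation of the amino group through to the aldehyde to win back some of the lost silicon-oxygen bond strength. The trifluoromethyl group would slightly weaken the nitrogen as a donor and would leave the product a bit less stabilised. The forecaster concluded that the step should end uphill.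

Now the climb itself. Unless something else is named, an energy here is an electronic energy at ωB97M-V/def2-TZVP on geometries from B3LYP-D3(BJ)/def2-SVP in the gas phase, and a barrier is counted from the reactant at its lowest located minimum. The calculation gives an 11.2 kcal/mol barrier in electronic energy above the reactant at its lowest located minimum at ωB97M-V/def2-TZVP//B3LYP-D3(BJ)/def2-SVP in the gas phase. The blind forecast of 24.0 kcal/mol for the barrier in electronic energy above the reactant at its lowest located minimum at ωB97M-V/def2-TZVP//B3LYP-D3(BJ)/def2-SVP in the gas phase was 12.8 kcal/mol too high.

A second starting point lies at the end of the path itself. That zero gives an 11.2 kcal/mol barrier in electronic energy above the minimum at the reactant end of the path at ωB97M-V/def2-TZVP//B3LYP-D3(BJ)/def2-SVP in the gas phase.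

Next come the same structures under other methods. Keeping the structures of the saddle point and of the minima on both sides as B3LYP-D3(BJ)/def2-SVP gave them, the barrier in electronic energy above the reactant at its lowest located minimum in the gas phase is 9.9 kcal/mol at B3LYP-D3(BJ)/def2-SVP, 10.2 kcal/mol at M06-2X/6-31G(d), 12.4 kcal/mol at M06-2X/def2-TZVP, 12.2 kcal/mol at ωB97X-D/6-311+G(d,p) and 11.2 kcal/mol at ωB97M-V/def2-TZVP. Each of these can be held against the method that made the geometries. In turn, going from B3LYP-D3(BJ)/def2-SVP to M06-2X/6-31G(d)//B3LYP-D3(BJ)/def2-SVP, in electronic energy in the gas phase, moves the barrier, counted from the reactant at its lowest located minimum, by 0.3 kcal/mol, which counts as about the same. Next, going from B3LYP-D3(BJ)/def2-SVP to M06-2X/def2-TZVP//B3LYP-D3(BJ)/def2-SVP, in electronic energy in the gas phase, raises the barrier, counted from the reactant at its lowest located minimum, by 2.5 kcal/mol. Last, going from B3LYP-D3(BJ)/def2-SVP to ωB97X-D/6-311+G(d,p)//B3LYP-D3(BJ)/def2-SVP, in electronic energy in the gas phase, raises the barrier, counted from the reactant at its lowest located minimum, by 2.3 kcal/mol.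

That leaves the place where the step ends up. The blind forecast of 4.0 kcal/mol for the reaction energy in electronic energy between the separate, relaxed molecules of the two sides at ωB97M-V/def2-TZVP//B3LYP-D3(BJ)/def2-SVP in the gas phase was 1.6 kcal/mol too high, which counts as a hit. The step carries a reaction energy of 2.4 kcal/mol in electronic energy between the minima at the two ends of the path at ωB97M-V/def2-TZVP//B3LYP-D3(BJ)/def2-SVP in the gas phase. It also shows a reaction energy of 2.4 kcal/mol in electronic energy between the separate, relaxed molecules of the two sides at ωB97M-V/def2-TZVP//B3LYP-D3(BJ)/def2-SVP in the gas phase. It has a reaction energy of 0.3 kcal/mol in electronic energy between the minima at the two ends of the path at B3LYP-D3(BJ)/def2-SVP in the gas phase.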